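The bonds to be made and broken are read from the reaction as drawn, `[CH2:2]=[O+:7][O-:5].CCS[CH:8]=[CH2:4]>>CCS[C@H:8]1[CH2:2][O:7][O:5][CH2:4]1`: C2-C8 and O5-C4 form, and no drawn bond breaks outright. As drawn, from left to right, this step is a 1,3-dipolar cycloaddition of a carbonyl oxide to an alkene.

What becomes of the double bonds? Each partner gives one up. C2-O7 drops to a single bond. C8-C4 drops to a single bond. The new bonds C2-C8 and O5-C4 form in the same step, and each of them joins an atom of one partner to an atom of the other.

What does the first partner bring to the reacting atoms? It is `[CH2:2]=[O+:7][O-:5]`, a chain of three heavy atoms, C2, O7 and O5. C2 is a methylene end with two hydrogens and no other group, and it is doubly bonded to O7. O7 bears a formal positive charge and is singly bonded to O5, the terminal atom, which bears a formal negative charge.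

What does the second partner bring? It is the alkene `CCS[CH:8]=[CH2:4]`. C4 is a methylene end with two hydrogens. C8 is the other alkene carbon, and it bears one hydrogen and the sulfur of an ethylthio group. The sulfur is bonded directly to C8, and the ethyl group stands on the sulfur's other side. The alkene carries no further group.

Which end meets which? C2 is joined to C8, the carbon that bears the sulfur, and the terminal O5 is joined to the methylene end C4. O7 forms no new bond, and it stays between C2 and O5.

What comes out? The product is `CCS[C@H:8]1[CH2:2][O:7][O:5][CH2:4]1`. It is a saturated ring of five atoms, three carbons and two oxygens side by side, and it carries no formal charges. Going round it, one meets C8, C2, O7, O5 and C4, and then C8 again. The ethylthio group stays on C8, which is not a stereocentre and has a stereo mark in the drawing only because of the atom labels. Its ring neighbours C2 and C4 are both methylene groups, C2 bonded to O7 and C4 bonded to O5.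

The saddle point of this step has the exo shape.

Counted from the complex of the two partners, the energies are electronic, at B3LYP-D3(BJ)/def2-SVP in the gas phase; how far a bond has come is measured by the share made of its change in Wiberg bond order from end to end of the path. This step's barrier is 3.4 kcal/mol and its reaction energy -54.7 kcal/mol. The saddle point has C2-C8 at 2.37 Å (bond order 0.26) and O5-C4 at 2.26 Å (bond order 0.25). 24%: so far, on the mean, the two forming bonds have come at the saddle point; over 97 steps of the class, computed alike, the median is 21%, and the middle eight tenths run from 17% to 27%: this step lies inside that span. These steps split at their median reaction energy, -52.6 kcal/mol: the more downhill half has its saddle points at a median of 20%, the other half at 25%: in this class the bonds have come less far at the saddle points of the more downhill steps; this step is of the more downhill half. Three classes, computed alike and ordered by their median reaction energies, each with that median and, behind it, the median of how far the bonds have come at its saddle points: this step's class, 97 steps: -52.6 kcal/mol, 21%; a Diels-Alder reaction of a 2-pyrone with an alkene, 55 steps: -13.9 kcal/mol, 40%; a Diels-Alder reaction of an azine with an alkene, 221 steps: -6.9 kcal/mol, 42%. A next step of this step's class has 6 points to allow for around the class's median: eight of ten or more of its steps keep within that; less far the more downhill that next step is. At the more reliable ωB97M-V/def2-TZVP the median reaction energy for the Diels-Alder reaction of a 2-pyrone with an alkene would be about -21 kcal/mol in place of -13.9 kcal/mol. At ωB97M-V/def2-TZVP the median reaction energy for the Diels-Alder reaction of an azine with an alkene would be about -13 kcal/mol in place of -6.9 kcal/mol.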